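We put the step on the board and read it from left to right: `O=C1CC[N+:3](=[CH2:7])[N-:6]1.COC(=O)CC[C:8]#[CH:4]>>COC(=O)CC[C:8]1=[CH:4][CH2:7][N:3]2CCC(=O)[N:6]21`.

The forecaster pictured C7 and N6 as the two reactive ends of a dipole.

The step drawn here, read from left to right, is a 1,3-dipolar cycloaddition of an azomethine imine to an alkyne.

Partner A is `[CH2:7]=[N+:3]1CCC(=O)[N-:6]1`, which bears N3, N6 and C7, and partner B is `[CH:4]#[C:8]CCC(=O)OC`, which bears C4 and C8.

Let us go round the atoms slowly. In partner A, N3 carries the positive charge and is drawn with a double bond to the methylene carbon C7, while N6 carries the negative charge and stands next to the ring carbonyl. In partner B, C4 carries a hydrogen atom, and C8 carries a chain of two methylene groups that leads to the ester group. Two bonds form, C7-C4 and N6-C8, and a new ring closes through C7, C4, C8, N6 and N3. In the drawn product C7-N3 drops to a single bond and C4-C8 drops to a double bond.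

What would somebody make of this step with the structures alone in front of them? The forecaster reasoned that conjugation with the ring carbonyl would lower the nucleophilicity of N6. It reasoned that an alkyne with only an alkyl chain and a remote ester would be essentially unactivated. The forecaster concluded that neither partner would be strongly polarised. The forecaster inferred the height of the barrier from that judgement.

The two new bonds were thought to differ. The forecaster mistook C7 for the more nucleophilic end of the dipole, which in an azomethine imine is the terminal nitrogen, here N6. On that premise it expected C7 to attack the unsubstituted carbon C4, and it expected that bond to be the shorter one at the transition state. The forecaster reasoned that N6 would meet the substituted carbon C8 with its lone pair delocalised into the carbonyl, and that this bond would be the longer one. The forecaster assumed that the alkyne would be only slightly distorted and that both bonds would still be long. It concluded that the transition state would stand central, neither early nor late.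

Now we leave the whiteboard sketch and turn to the calculation, beginning with the frontier orbitals. On one side we have the HOMO of partner A at -6.2 eV at B3LYP-D3(BJ)/def2-SVP and the LUMO of partner A at -1.7 eV at B3LYP-D3(BJ)/def2-SVP. On the other side we have the HOMO of partner B at -7.3 eV at B3LYP-D3(BJ)/def2-SVP and the LUMO of partner B at 0.1 eV at B3LYP-D3(BJ)/def2-SVP. Pairing them across the two molecules, we note that the gap from the HOMO of partner B to the LUMO of partner A at B3LYP-D3(BJ)/def2-SVP, 5.6 eV, is smaller than the gap from the HOMO of partner A to the LUMO of partner B at B3LYP-D3(BJ)/def2-SVP, 6.3 eV.

Next comes the climb, and we fix our terms for it. Unless something else is named, barriers are counted from the complex of the two partners and given in electronic energy with zero-point energy, in the gas phase, at ωB97M-V/def2-TZVP//B3LYP-D3(BJ)/def2-SVP. The path has a single stage. We write the energies down level by level, and the one we count from stands at the end of the line. The barrier in electronic energy with zero-point energy above the complex of the two partners in the gas phase, always with the saddle point and the minima on both sides as optimised at B3LYP-D3(BJ)/def2-SVP, comes to 13.4 kcal/mol at B3LYP-D3(BJ)/def2-SVP, 16.6 kcal/mol at M06-2X/6-311+G(d,p), 14.3 kcal/mol at M06-2X/6-31G(d), 17.7 kcal/mol at ωB97X-D/6-311+G(d,p) and 16.8 kcal/mol at ωB97M-V/def2-TZVP. The blind forecast of 17.5 kcal/mol for the barrier in electronic energy with zero-point energy above the complex of the two partners at ωB97M-V/def2-TZVP//B3LYP-D3(BJ)/def2-SVP in the gas phase lies 0.7 kcal/mol over the calculated value and counts as a hit.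

Past the saddle point the step closes with a -46.3 kcal/mol reaction energy between the minima at the two ends of the path, in electronic energy with zero-point energy at ωB97M-V/def2-TZVP//B3LYP-D3(BJ)/def2-SVP in the gas phase.

We go back to the saddle point and take the carbon-carbon contact. The optimised structure has a C7-C4 distance of 2.13 Å at the transition state. The forecast of 2.28 Å for C7-C4 is 0.15 Å longer than the calculated value and counts as a hit. The carbon-nitrogen contact is the next thing on the board, and there the calculation has an N6-C8 distance of 2.40 Å. The forecast of 2.42 Å for N6-C8 is 0.02 Å longer than the calculated value and counts as a hit. For scale we write beside them a C7-C4 distance of 1.51 Å at the product end of the path and an N6-C8 distance of 1.40 Å.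

Lengths alone leave us short of a measure, so we bring in two more quantities. By bond order is meant the Wiberg bond order in the IAO basis, by charge the IAO charge, at B3LYP-D3(BJ)/def2-SVP. Charges come first, atom by atom. On the nitrogen terminus we note -0.36 e on N6 at the reactant end of the path and -0.31 e on N6 at the transition state. On the methylene carbon we note -0.21 e on C7 at the reactant end of the path and -0.16 e on C7 at the transition state. For the two molecules we note a net charge of 0.00 e on partner A at the transition state and a net charge of 0.00 e on partner B at the transition state.

Then the bond orders of the old multiple bonds, where we find C7-N3 with a bond order of 1.39 at the transition state and C4-C8 with a bond order of 2.51. For the new contacts, the bond order of N6-C8 at the transition state, 0.21, is smaller than that of C7-C4, 0.37. How far has each come along its way? C7-C4 has made 36% of its change in bond order at the transition state. N6-C8 has made 20% of its change in bond order. Along the path N6-C8 lags behind C7-C4. On average the two forming bonds stand at 28% of their change in bond order at the transition state. The blind forecast that the transition state would be central does not hold: the transition state is early.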